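As drawn, the two reactions pair a substituted cyclopentadiene with the same aldehyde, `[O:3]=[CH:7]C(F)(F)F`, whose carbonyl carbon C7 bears a trifluoromethyl group. In the chloro member the ring partner is `Cl[C:4]1=[CH:5][CH:1]=[CH:6]C1`, and in the methyl member it is `C[C:4]1=[CH:5][CH:1]=[CH:6]C1`. The group that varies sits on C4, an atom that itself acquires a new bond. Two bonds form: C6-C7 forms at the unsubstituted end of the diene unit, and C4-O3 forms at the substituted end. The labelled equation for the chloro case is `Cl[C:4]1=[CH:5][CH:1]=[CH:6]C1.FC(F)(F)[CH:7]=[O:3]>>FC(F)(F)[C@H:7]1[C@H:6]2C[C@:4](Cl)([CH:5]=[CH:1]2)[O:3]1`, and both members pass through an exo transition state in which the reacting atoms make a ring of six.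

From the structures alone, the forecaster reasoned that the ring partner would supply electrons to the aldehyde. It reasoned that C4 should carry positive character at the transition state. A methyl group was expected to stabilise that character and to make the ring partner the readier supplier. The forecaster judged that chlorine would withdraw electrons on balance, and it thought that the incoming oxygen might be mildly repelled by the halogen. The forecaster expected the methyl member to have the lower barrier by a clear margin.

A convention comes before any energy: unless something else is named, an energy here is an electronic energy at ωB97M-V/def2-TZVP on geometries from B3LYP-D3(BJ)/def2-SVP in the gas phase, and a barrier is counted from the separated molecules. The blind forecast that the methyl member would have the lower barrier holds: the barrier in electronic energy above the separated molecules at ωB97M-V/def2-TZVP//B3LYP-D3(BJ)/def2-SVP in the gas phase for the chloro member, 12.2 kcal/mol, is higher than that for the methyl member, 8.6 kcal/mol. As to the size of the difference, the blind forecast of 2.5 kcal/mol for the gap by which the methyl member would lie below the other, both barriers taken in electronic energy above the separated molecules at ωB97M-V/def2-TZVP//B3LYP-D3(BJ)/def2-SVP in the gas phase, came out 1.1 kcal/mol too small, which counts as a hit. In the calculation, the barrier in electronic energy above the separated molecules at ωB97M-V/def2-TZVP//B3LYP-D3(BJ)/def2-SVP in the gas phase of the chloro member lies 3.6 kcal/mol above that of the methyl member.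

The transition states can then be examined side by side, and here by bond order is meant the Wiberg bond order in the IAO basis, by charge the IAO charge, at B3LYP-D3(BJ)/def2-SVP. The substituent stands on C4. The bond to ask about next is C4-O3, set against its partner C6-C7. For one member, C6-C7 is further along than C4-O3 at the transition state of the chloro member. Likewise, at the transition state of the methyl member, C6-C7 is further along than C4-O3. Across the pair, the two members are about the same in the share of its change in bond order that C6-C7 has made, the share of its change in bond order that C4-O3 has made, the charge on C6, the charge on C7 and the charge on O3, all at the transition state. On the substituted carbon itself, the charge on C4 at the transition state of the chloro member, 0.10 e, is more negative than that at the transition state of the methyl member, 0.16 e. At the end of the step, the reaction energy in electronic energy between the separate, relaxed molecules of the two sides at ωB97M-V/def2-TZVP//B3LYP-D3(BJ)/def2-SVP in the gas phase for the chloro member, -20.8 kcal/mol, is higher than that for the methyl member, -23.3 kcal/mol. With the energies taken from the method that supplied the geometries, the barrier in electronic energy above the separated molecules at B3LYP-D3(BJ)/def2-SVP in the gas phase for the methyl member, 4.1 kcal/mol, is lower than that for the chloro member, 7.4 kcal/mol.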